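The forecaster could see the two drawn structures, the bonds that change and the question asked; the forecaster saw no energy, no distance and no optimised geometry. What stands on the page is this: partner A is `[CH:8]#[N+:2][CH2-:7]`, which bears N2, C7 and C8, and partner B is `[CH2:5]=[CH:1]C(=O)C(C)(C)C`, which bears C1 and C5. In partner A the nitrogen N2 sits between the two carbon ends C7 and C8 and carries the formal positive charge, while C7 carries the formal negative one. In partner B the alkene C1 to C5 is attached through C1 to a ketone that bears a tert-butyl group, and C5 is the free methylene end. Two new bonds are needed. C8-C5 forms and C7-C1 forms, so a five-membered ring closes, giving `CC(C)(C)C(=O)[C@H]1CC=NC1`.

From these drawings the forecaster reasoned that two single bonds are made while none is broken, and that the transition state should therefore come early. The forecaster thought of partner A as the electron-rich side and of partner B as the electron-poor side, so the barrier was expected to be low. The forecaster argued that this orientation does not pair the carbanion end with the alkene terminus, and it expected the barrier to be raised somewhat by that. For the distances, the forecaster judged that the large ketone group next to C1 would push the C7-C1 contact out a little. The forecaster reasoned further that the carbonyl group could take up negative charge building at C1, so that the contact at the open terminus would be the tighter of the two. The two lengths were nevertheless expected to lie close to each other.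

Now to the optimised saddle point, which has the ketone's carbonyl group s-cis to the reacting double bond beside it and shows a single imaginary frequency of 260i cm-1. At the alkene terminus the structure has a C8-C5 distance of 2.31 Å at the transition state. On that contact, the forecast of 2.25 Å for C8-C5 came out 0.06 Å too short, which counts as a hit. At the carbon next to the ketone the geometry shows a C7-C1 distance of 2.84 Å. The forecast of 2.40 Å for C7-C1 came out 0.44 Å too short. The two lengths thus lie further apart than the forecaster expected. For scale, the finished ring has a C8-C5 distance of 1.51 Å at the product end of the path and a C7-C1 distance of 1.57 Å.

How far have the bonds come by this point? A word on terms: by bond order is meant the Wiberg bond order in the IAO basis, by charge the IAO charge, at B3LYP-D3(BJ)/def2-SVP. In these terms C8-C5 stands at 24% of its change in bond order at the transition state, and C7-C1 stands at 12% of its change in bond order. For the pair, the two forming bonds have made 18% of their change in bond order on average. The alkene itself appears as C5-C1 with a bond order of 1.64, and within partner A one finds N2-C7 with a bond order of 1.54. As for the position of the saddle point on the path, the blind forecast that the transition state would be early holds: this is an early transition state.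

The electrons can be followed as well. In the frontier orbitals, the gap from the HOMO of partner A to the LUMO of partner B at B3LYP-D3(BJ)/def2-SVP, 4.1 eV, is smaller than the gap from the HOMO of partner B to the LUMO of partner A at B3LYP-D3(BJ)/def2-SVP, 6.3 eV. At the saddle point partner A has given up 0.19 e of charge at the transition state.

That leaves the energy. The convention comes first: the level is ωB97M-V/def2-TZVP//B3LYP-D3(BJ)/def2-SVP in the gas phase and the energies are given in electronic energy, unless something else is named; a barrier is counted from the separated molecules. Splitting the climb into its parts at the level of the geometry, the 4.9 kcal/mol of electronic energy to distort partner A, the 3.8 kcal/mol of electronic energy to distort partner B and the electronic interaction energy of -12.0 kcal/mol between them add up to the barrier of -3.3 kcal/mol in electronic energy above the separated molecules at B3LYP-D3(BJ)/def2-SVP in the gas phase. The ring closure as a whole comes with a reaction energy in electronic energy between the separate, relaxed molecules of the two sides at ωB97M-V/def2-TZVP//B3LYP-D3(BJ)/def2-SVP in the gas phase that comes to -76.8 kcal/mol. For the height of the saddle point itself the calculation gives a barrier in electronic energy above the separated molecules at ωB97M-V/def2-TZVP//B3LYP-D3(BJ)/def2-SVP in the gas phase that comes to -0.2 kcal/mol. Against that number, the blind forecast of 8.0 kcal/mol for the barrier in electronic energy above the separated molecules at ωB97M-V/def2-TZVP//B3LYP-D3(BJ)/def2-SVP in the gas phase came out 8.2 kcal/mol too high.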